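At the reactant end of the path stands a beta-lactam, a four-membered ring with one nitrogen atom and a carbonyl group in it, and the reaction as drawn is `CCC[C@:3]1(C)[CH2:8][N:6](C)[C:2]1=O>>CCC[C:3](C)=[CH2:8].C[N:6]=[C:2]=O`. The step drawn here, read from left to right, is a [2+2] cycloreversion of a beta-lactam to an alkene and an isocyanate. Going round the ring, C2 is bonded to C3, C3 to C8, C8 to N6 and N6 back to C2. C2 carries the carbonyl oxygen, N6 a methyl group, and C8 two hydrogens. C3 is the stereocentre of the molecule and bears a methyl group and a propyl chain. Comparing the two sides of the arrow, two bonds break: C3-C2 and C8-N6. The two remaining ring bonds stay in place, and each rises to a double bond: C3-C8 in the alkene and N6-C2 in the isocyanate. The alkene `[CH2:8]=[C:3](C)CCC` takes C3 and C8, with the methyl group and the propyl chain still on C3. The isocyanate `C[N:6]=[C:2]=O` takes N6 and C2, with the methyl group on N6 and the oxygen on C2.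

Two conventions apply from here on. The bond orders are of Wiberg's kind, in the IAO basis. Throughout, the level is B3LYP-D3(BJ)/def2-SVP in the gas phase, the energies are given in electronic energy and a barrier is counted from the minimum at the reactant end of the path, unless something else is named. The path has a single stage. The atoms to look at along the climb are C3, C2, C8 and N6: the point at 25% of the stretch of the path in which the bonds change has an electronic energy at B3LYP-D3(BJ)/def2-SVP in the gas phase of 38.4 kcal/mol above the minimum at the reactant end of the path, with 1.58 Å for C3-C2 (bond order 0.84), 1.93 Å for C8-N6 (0.75). Do C3-C2 and C8-N6 change together or one after the other? Along the path C8-N6 changes before C3-C2. Bond by bond, C8-N6 has made half of its change by 48% of the stretch of the path in which the bonds change, and C3-C2 has made half of its change by 63% of that stretch.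

Where does the transition state lie? The transition state lies at 64% of that stretch. How high is that saddle point on the path? The calculation arrives at a barrier that comes to 57.4 kcal/mol above the minimum at the reactant end of the path, in electronic energy at B3LYP-D3(BJ)/def2-SVP in the gas phase. Beside it stands a barrier that comes to 59.7 kcal/mol above the minimum at the reactant end of the path, in electronic energy at ωB97M-V/def2-TZVP//B3LYP-D3(BJ)/def2-SVP in the gas phase. Which of C3-C2 and C8-N6 has come further at the transition state? At the transition state, C3-C2 is less advanced than C8-N6. And how far have the bond changes come there? Judged by how far the bond changes have come at the transition state, 65% on average (under 40% early, over 60% late), the transition state is late; the per cent of the stretch says where it lies on the way, which is another measure. At the saddle point itself, the atoms to look at are again C3, C2, C8 and N6: the point at 64% of the stretch of the path in which the bonds change has an electronic energy at B3LYP-D3(BJ)/def2-SVP in the gas phase of 57.4 kcal/mol above the minimum at the reactant end of the path, with 1.91 Å for C3-C2 (bond order 0.42), 2.23 Å for C8-N6 (0.22). Then, from the point at 64% of that stretch the energy has 46.0 kcal/mol yet to fall to the minimum at the product end of the path. For the step as a whole, the calculation gives a reaction energy of 11.4 kcal/mol between the minima at the two ends of the path, in electronic energy at B3LYP-D3(BJ)/def2-SVP in the gas phase.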